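Which groups sit on or next to the reacting atoms of `O=C[C@H]1[C@H](C(F)(F)F)[C@H:9]2[N:8]=[N:6][C@@H:5]1[CH:2]=[N:3]2>>O=C[C@H]1[C@H](C(F)(F)F)[CH:9]=[N:3][CH:2]=[CH:5]1.[N:6]#[N:8]`? C5 and C9 each carry one hydrogen, and N6 and N8 join them as a doubly bonded bridge. C5 is also bonded to C2, and C9 to N3, with C2 and N3 doubly bonded to each other. The third link between C5 and C9 is a pair of saturated carbons. The one on C5 bears the aldehyde group, and the one on C9 bears the trifluoromethyl group. Both groups stand on neighbours of the reacting carbons, and neither stands on a reacting atom.

What changes? C5-N6 and N8-C9 break, and N6 and N8 leave as dinitrogen. C5-C2 rises to a double bond, C9-N3 rises to a double bond, and N3-C2 drops to a single bond. The step drawn here, read from left to right, is a retro-Diels-Alder loss of dinitrogen from the bridged adduct of an azine and an alkene or allene.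

How much energy should the step release? The forecaster reasoned that the triple bond of free dinitrogen would be a powerful driving force. It expected the ring left behind to gain an extended conjugated system. The forecaster concluded that the step should run downhill.

And how high should the barrier be? The forecaster thought an azo bridge of this kind would be labile. It reasoned that both new double bonds would be partly present as the bridge departed. It expected the aldehyde and trifluoromethyl groups to shift the barrier only slightly.

What does the saddle point cost? Throughout what comes next, energies are given in electronic energy at ωB97M-V/def2-TZVP//B3LYP-D3(BJ)/def2-SVP in the gas phase and a barrier is counted from the reactant at its lowest located minimum, unless something else is named. The calculation gives a 10.0 kcal/mol barrier at ωB97M-V/def2-TZVP//B3LYP-D3(BJ)/def2-SVP in the gas phase, in electronic energy, above the reactant at its lowest located minimum. The blind forecast of 17.0 kcal/mol for the barrier in electronic energy above the reactant at its lowest located minimum at ωB97M-V/def2-TZVP//B3LYP-D3(BJ)/def2-SVP in the gas phase turned out 7.0 kcal/mol too high.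

What do other levels give on the same structures? On the geometries optimised at B3LYP-D3(BJ)/def2-SVP, the saddle point's and those of the minima on both sides, the barrier in electronic energy above the reactant at its lowest located minimum in the gas phase comes to 6.9 kcal/mol at B3LYP-D3(BJ)/def2-SVP, 5.5 kcal/mol at B3LYP-D3(BJ)/def2-TZVP, 9.7 kcal/mol at M06-2X/6-31G(d) and 10.0 kcal/mol at ωB97M-V/def2-TZVP. Two comparisons start from the level that supplied the geometries. Set against B3LYP-D3(BJ)/def2-SVP, B3LYP-D3(BJ)/def2-TZVP//B3LYP-D3(BJ)/def2-SVP lowers the barrier, counted from the reactant at its lowest located minimum, by 1.4 kcal/mol; both barriers are in electronic energy in the gas phase. In the second comparison, set against B3LYP-D3(BJ)/def2-SVP, M06-2X/6-31G(d)//B3LYP-D3(BJ)/def2-SVP raises the barrier, counted from the reactant at its lowest located minimum, by 2.8 kcal/mol; both barriers are in electronic energy in the gas phase.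

Where does the step lead? The path ends with a -36.4 kcal/mol reaction energy at ωB97M-V/def2-TZVP//B3LYP-D3(BJ)/def2-SVP in the gas phase, in electronic energy, between the minima at the two ends of the path. The geometry's own level gives a -34.5 kcal/mol reaction energy at B3LYP-D3(BJ)/def2-SVP in the gas phase, in electronic energy, between the minima at the two ends of the path. The step also has a -34.7 kcal/mol reaction energy at ωB97M-V/def2-TZVP//B3LYP-D3(BJ)/def2-SVP in the gas phase, in electronic energy, between the separate, relaxed molecules of the two sides. The blind forecast of -46.0 kcal/mol for the reaction energy in electronic energy between the separate, relaxed molecules of the two sides at ωB97M-V/def2-TZVP//B3LYP-D3(BJ)/def2-SVP in the gas phase turned out 11.3 kcal/mol too low.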